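`C[C:3]#[CH:5].FC(F)[S:7][OH:4]>>C/[CH:3]=[CH:5]/[S@@:7](C(F)F)=[O:4]`

`C[C:3]#[CH:5].C1CC1[S:7][OH:4]>>C/[CH:3]=[CH:5]/[S@:7](C1CC1)=[O:4]`

The pair shown is made of two reactions of a single class: each time, from left to right as drawn, a syn addition of a sulfenic acid to an alkyne over five centres, giving the vinyl sulfoxide.

One group separates the two reactions: the difluoromethyl member carries a difluoromethyl group on S7, and the cyclopropyl member carries a cyclopropyl group there. On the left-hand side of each stand two molecules: propyne, with its methyl group on C3 and its end hydrogen on C5, and a sulfenic acid, in which S7 bears O4 and O4 bears H4. On the right-hand side stands one molecule, the vinyl sulfoxide, with the former H4 on C3 and S7 on C5. In both members, C3-H4 and C5-S7 are new bonds and O4-H4 is lost. C3-C5 is drawn triple on the left and double on the right, and O4-S7 single on the left and double on the right. The changed group sits directly on S7, an atom whose bonds change, on both sides of the arrow.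

Which member has the lower, that is the more negative, reaction energy is said only for differences above 1.0 kcal/mol; at neither level is a structure relaxed again: reactants and products stand as optimised at B3LYP-D3(BJ)/def2-SVP; a reaction energy is, for both members, the difference between the separate, relaxed molecules of the two sides, left-hand side subtracted from right-hand side; the reaction energies compared are electronic ones, for the gas phase.

At B3LYP-D3(BJ)/def2-SVP the difluoromethyl member shows a reaction energy of -22.3 kcal/mol, the cyclopropyl member one of -26.3 kcal/mol; the cyclopropyl member's reaction energy is the lower of the two, by 4.0 kcal/mol.

At B3LYP-D3(BJ)/def2-TZVP, -28.4 kcal/mol is computed as the reaction energy of the difluoromethyl member, -30.7 kcal/mol as that of the cyclopropyl member: the cyclopropyl member is lower in reaction energy by 2.3 kcal/mol.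

The difference, the cyclopropyl member's reaction energy less the difluoromethyl member's, is itself a reaction energy: that of a formal exchange, the cyclopropyl member's reaction run forwards and the difluoromethyl member's run backwards.

On going from B3LYP-D3(BJ)/def2-SVP to B3LYP-D3(BJ)/def2-TZVP the reaction energy of the difluoromethyl member shifts by -6.1 kcal/mol, the one of the cyclopropyl member by -4.4 kcal/mol: the difference goes from -4.0 kcal/mol to -2.3 kcal/mol, a change of 1.7 kcal/mol.

The count for this class covers 279 pairs built from 200 reactions: a reaction energy shifts by 5.9 kcal/mol in the median, a difference by 0.5 kcal/mol (sizes only); eight in ten differences change by 1.2 kcal/mol at most; a lower member can be named at B3LYP-D3(BJ)/def2-SVP in 191 pairs: at B3LYP-D3(BJ)/def2-TZVP the same member is lower in 155, the other in none, and the call is too close in 36; the pairs counted for the class include this pair.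

If a further pair from the class is to be judged, the difference at B3LYP-D3(BJ)/def2-TZVP can be put equal to the one at B3LYP-D3(BJ)/def2-SVP, a rule that is off by 1.2 kcal/mol or less eight times out of ten; in 155 of the 191 ranked pairs the lower member stays the same; single reaction energies are shifted at least twice as much, 5.9 kcal/mol against 0.5 kcal/mol in the median; what is measured is the change of level, not the error of either level.

For this pair the rule is off by 1.7 kcal/mol, a miss outside the 1.2 kcal/mol that covers eight pairs in ten; and the cyclopropyl member keeps the lower reaction energy from B3LYP-D3(BJ)/def2-SVP to B3LYP-D3(BJ)/def2-TZVP.

How often such an estimate holds was counted on some computed cases of the class; for further cases it may hold less often.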